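In `[CH:1]#[N+:2][S-:5].CC[C:9](C=O)=[CH2:4]>>CC[C@@:9]1(C=O)[CH:1]=[N:2][S:5][CH2:4]1`, the bonds to be made are C1-C9 and S5-C4, and the bonds that lose order are C1-N2 and C9-C4; none of the four is broken outright. As drawn, from left to right, this step is a 1,3-dipolar cycloaddition of a nitrile sulfide to an alkene. The nitrile sulfide `[CH:1]#[N+:2][S-:5]` is a chain of three heavy atoms. C1 is its carbon end and bears one hydrogen; it is joined by a triple bond to N2, which carries a formal positive charge, and N2 is joined by a single bond to the terminal sulfur S5, which carries a formal negative charge. The alkene `[CH2:4]=[C:9](C=O)CC` has a carbon-carbon double bond between C9 and C4. C4 is a terminal methylene end with two hydrogens. C9 bears no hydrogen: it carries an ethyl group and an aldehyde group, with the aldehyde carbon bonded directly to C9. The labels pair the ends of the two molecules in one way: the carbon end C1 meets the substituted alkene carbon C9, and the sulfur end S5 meets the methylene end C4. C1-N2 drops to a double bond, and C9-C4 drops to a single bond. The ethyl group, the aldehyde group and the nitrogen-sulfur bond pass into the product as drawn. The product `CC[C@@:9]1(C=O)[CH:1]=[N:2][S:5][CH2:4]1` has a new five-membered ring built from C1, N2, S5, C4 and C9, and both formal charges are gone. C9 now bears four carbon substituents, the ethyl group, the aldehyde group, C1 and C4, and it is drawn with one defined configuration. Counted from the separated molecules: electronic energies, gas phase, geometries from B3LYP-D3(BJ)/def2-SVP throughout. 6.9 kcal/mol at M06-2X/def2-TZVP, 5.9 kcal/mol at ωB97M-V/def2-TZVP: this step's barrier moves by -1.0 kcal/mol between the two. For that change the class's median is -1.4 kcal/mol over 453 steps computed alike; eight of ten lie between -2.0 kcal/mol and -0.9 kcal/mol; this step lies inside that span. A next step of this class computed alike: its barrier at M06-2X/def2-TZVP plus the class's median, give or take 0.6 kcal/mol, is what to expect at ωB97M-V/def2-TZVP: it held in eight of ten or more of these steps. For this step too the sum came within the allowance: 5.5 kcal/mol, 0.4 kcal/mol from its barrier at ωB97M-V/def2-TZVP.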